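The forecaster pictured the reactant `C=[C:3](N)[CH:4]1C=C[O+:6]=[C-:8]1` less as the drawn ylide than as a ring carbene at C8. It reasoned that the neighbouring ring oxygen O6 would feed electron density into the vacant orbital on C8. As drawn, the five-membered ring holds C8 between O6 and C4, and C4 is a ring carbon with one hydrogen that bears the aminovinyl group through C3. In the product `C=[C:3](N)[c:8]1[o:6]cc[cH:4]1` the same group sits on C8, next to the ring oxygen, and the ring is drawn as a furan. The step is a shift of C3 from one ring carbon to its neighbour: C3-C4 breaks and C8-C3 forms, and the three atoms C3, C4 and C8 make up the ring of the transition state.

On the barrier, the forecaster argued from two opposing influences. It reasoned that donation from the ring oxygen would calm the carbene centre and should push the barrier of the shift up somewhat. The forecaster thought that the migrating carbon, part of an alkene and carrying an amino group, could bridge C4 and C8 with its pi electrons. It reasoned that the amino group would also support any positive character that might build up on C3 while it bridges. Weighing the two, the forecaster expected a barrier beneath that of ordinary sigmatropic shifts, yet one that should still be there.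

On the position of the saddle point, the forecaster reasoned that the loss of a carbene and the gain of a furan ring should release a great deal of energy. The forecaster concluded that the transition state would therefore come early. The breaking bond was expected to be only partly stretched and the forming bond was expected to be still long. The forecaster pictured C3 closer to its origin C4 than to its destination C8.

The geometry comes before the energy. At the start of the path the calculation gives a C3-C4 distance of 1.52 Å at the reactant end of the path, and for the same bond at the saddle point it gives a C3-C4 distance of 1.74 Å at the transition state. On this length, the forecast of 1.85 Å for C3-C4 came out 0.11 Å too long, which counts as a hit. For the new bond the calculation gives a C8-C3 distance of 1.90 Å, against a C8-C3 distance of 1.47 Å at the product end of the path. On this length, the blind forecast of 2.10 Å for C8-C3 at the transition state came out 0.20 Å too long. The saddle point carries a single imaginary frequency of 490i cm-1, and of the stretching of the two forming and breaking bonds in the imaginary mode, C8-C3 makes up 68%.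

How the two bonds change along the path is the next question: the path runs in one stage, and along the path C8-C3 and C3-C4 change together. For what follows, bond orders are Wiberg bond orders in the IAO basis and charges are IAO charges, at B3LYP-D3(BJ)/def2-SVP. The calculation gives a C8-C3 bond order of 0.43 at the transition state and a C3-C4 bond order of 0.62. Expressed as progress, the two forming and breaking bonds have made 38% of their change in bond order on average. On the position of the saddle point, the blind forecast that the transition state would be early holds: this is an early transition state.

There remains the energy. As a convention, unless something else is named, an energy here is an electronic energy at M06-2X/def2-TZVP on geometries from B3LYP-D3(BJ)/def2-SVP in the gas phase, and a barrier is counted from the minimum at the reactant end of the path. Across the whole step the calculation gives a reaction energy of -64.6 kcal/mol in electronic energy between the minima at the two ends of the path at M06-2X/def2-TZVP//B3LYP-D3(BJ)/def2-SVP in the gas phase. For the climb to the three-membered saddle point it gives a 15.7 kcal/mol barrier in electronic energy above the minimum at the reactant end of the path at M06-2X/def2-TZVP//B3LYP-D3(BJ)/def2-SVP in the gas phase. On the barrier, the blind forecast of 12.0 kcal/mol for the barrier in electronic energy above the minimum at the reactant end of the path at M06-2X/def2-TZVP//B3LYP-D3(BJ)/def2-SVP in the gas phase came out 3.7 kcal/mol too low.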